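Look at the two molecules on the board and ask what sits on the atoms that will react. Take `C=C[C:7](C(=O)OC)=[N+:3]=[N-:2]`. C7 carries a vinyl group and an ester group, and N3 stands between C7 and the terminal N2. Now take `CO[C:1]#[C:6]C`. C1 carries the methoxy group, C6 carries the methyl group, and a triple bond joins them.

Which ends can meet? Two bonds must form, one at C7 and one at N2, and you get a ring of five atoms. There are two ways to do that. The methoxy-bearing carbon at carbon path runs `C=C[C:7](C(=O)OC)=[N+:3]=[N-:2].CO[C:1]#[C:6]C>>C=C[C@@:7]1(C(=O)OC)[N:3]=[N:2][C:6](C)=[C:1]1OC`: C7-C1 forms and N2-C6 forms, and the product is `C=C[C@@]1(C(=O)OC)N=NC(C)=C1OC`. The methoxy-bearing carbon at nitrogen path runs `C=C[C:7](C(=O)OC)=[N+:3]=[N-:2].CO[C:1]#[C:6]C>>C=C[C@@:7]1(C(=O)OC)[N:3]=[N:2][C:1](OC)=[C:6]1C`: C7-C6 forms and N2-C1 forms, and the product is `C=C[C@@:7]1(C(=O)OC)[N:3]=[N:2][C:1](OC)=[C:6]1C`. In both products C7-N3 drops to a single bond and C1-C6 drops to a double bond. Both products keep the vinyl group and the ester group on C7, and C7 is joined to N3 and to one ring carbon. So the fork comes down to one question: which carbon of the triple bond meets which end of the other molecule?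

What might you expect from the structures alone? The forecaster reasoned that the ester group would draw density away from C7, and so mistook C7 for the electrophilic end, though in a diazo compound the carbon is the nucleophilic end. It reasoned that the methoxy group would push its lone pair into the triple bond and make C6 the nucleophilic end, with C1 partly positive. N2, rather than the nucleophilic C7, was mistakenly thought to be the electron-rich end of its molecule. On that basis the forecaster argued that C6 should pair with C7 and C1 with N2, and that the opposite pairing would be mismatched and should raise the barrier. The forecaster expected that the methoxy-bearing carbon at nitrogen path would have the lower barrier by a clear margin.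

Unless the sentence names something else, read every energy as electronic energy at ωB97M-V/def2-TZVP on geometries from B3LYP-D3(BJ)/def2-SVP in the gas phase and every barrier as measured from the separated molecules.

How high are the two barriers? The blind forecast that the methoxy-bearing carbon at nitrogen path would have the lower barrier does not hold: the barrier in electronic energy above the separated molecules at ωB97M-V/def2-TZVP//B3LYP-D3(BJ)/def2-SVP in the gas phase on the methoxy-bearing carbon at carbon path, 20.4 kcal/mol, is lower than that on the methoxy-bearing carbon at nitrogen path, 22.4 kcal/mol.

In the calculation, the barrier in electronic energy above the separated molecules at ωB97M-V/def2-TZVP//B3LYP-D3(BJ)/def2-SVP in the gas phase of the methoxy-bearing carbon at carbon path lies 2.0 kcal/mol below that of the methoxy-bearing carbon at nitrogen path, and the methoxy-bearing carbon at carbon path is favoured over the methoxy-bearing carbon at nitrogen path, of the paths computed.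

On the size of that gap, the blind forecast of 4.0 kcal/mol for the gap by which the methoxy-bearing carbon at nitrogen path would lie below the other, both barriers taken in electronic energy above the separated molecules at ωB97M-V/def2-TZVP//B3LYP-D3(BJ)/def2-SVP in the gas phase, came out 6.0 kcal/mol too large.

Now walk up to the two transition states. On both paths the reacting atoms form a ring of five atoms there, and the arrangement is s-trans: the non-reacting carbonyl group on C7 has its oxygen on the side of its bond to C7 away from the double bond C7-N3.

Bond orders are Wiberg bond orders in the IAO basis and charges are IAO charges, at B3LYP-D3(BJ)/def2-SVP.

How far have the bonds come? The transition state is early in both paths, and the two paths are about the same in the mean share of their change in bond order that the two forming bonds have made, the charge on C7 and the synchronicity, all at the transition state. Take the two forming bonds of one path: at the transition state of the methoxy-bearing carbon at nitrogen path, N2-C1 and C7-C6 are about equally far along.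

Where, then, can you look for a contrast between the paths? Look at the charges on the atoms that are forming bonds. You find C1 with a charge of 0.10 e at the transition state of the methoxy-bearing carbon at carbon path, beside C6 with a charge of -0.14 e. The other path shows C1 with a charge of 0.10 e at the transition state of the methoxy-bearing carbon at nitrogen path, beside C6 with a charge of -0.11 e. At the terminal nitrogen, the charge on N2 at the transition state of the methoxy-bearing carbon at nitrogen path, -0.08 e, is more negative than that at the transition state of the methoxy-bearing carbon at carbon path, -0.05 e.

What about the two products? The reaction energy in electronic energy between the separate, relaxed molecules of the two sides at ωB97M-V/def2-TZVP//B3LYP-D3(BJ)/def2-SVP in the gas phase on the methoxy-bearing carbon at carbon path, -50.2 kcal/mol, is higher than that on the methoxy-bearing carbon at nitrogen path, -52.8 kcal/mol.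

Now look at the two barriers once more, on the geometry's own footing: the barrier in electronic energy above the separated molecules at B3LYP-D3(BJ)/def2-SVP in the gas phase on the methoxy-bearing carbon at nitrogen path, 17.1 kcal/mol, and that on the methoxy-bearing carbon at carbon path, 16.7 kcal/mol, are about the same.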